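The bonds that have to be made and broken are drawn with their atom labels in `N[CH:7]=[O:1].C[CH:9](O)[OH:5]>>N[CH2:7][OH:1].C[C:9](O)=[O:5]`. In this step a carbon-hydrogen bond forms, a hydrogen-oxygen bond forms, a carbon-hydrogen bond breaks, a hydrogen-oxygen bond breaks, a carbon-oxygen single bond becomes a double bond and a carbon-oxygen double bond becomes a single bond; the steps of its class, steps that start from two molecules, taken from a public data set and computed anew, all share this pattern of bonds between the same elements. Of a structure only the changing bonds, and which of them have an atom in common, decide on membership; 9 non-hydrogen atoms is the largest member's size. Formamide supplies C7, which bears an amino group, one hydrogen of its own and a double bond to O1. Its partner is the hydrate of acetaldehyde, whose C9 bears a methyl group, a hydroxyl group, the hydrogen H9 and the oxygen O5, with H5 on O5. H9-C9 breaks and C7-H9 forms, which carries H9 from one carbon to the other. H5-O5 breaks and O1-H5 forms, which carries H5 from one oxygen to the other. C9-O5 rises to a double bond, and C7-O1 drops to a single bond. At the saddle point the reacting atoms C7, O1, H5, O5, C9 and H9 form a ring of six atoms. The products are aminomethanol, where C7 now bears the amino group, a hydroxyl group through O1 and two hydrogens, and acetic acid, where C9 now bears the methyl group, a hydroxyl group and the double bond to O5. Barriers from the separated molecules, in electronic energy, in the gas phase, on geometries optimised at B3LYP-D3(BJ)/def2-SVP. From B3LYP-D3(BJ)/def2-SVP to ωB97M-V/def2-TZVP this step's barrier goes from 24.9 kcal/mol to 34.0 kcal/mol: by +9.1 kcal/mol. That move has a median of +9.1 kcal/mol in its class (30 steps computed alike) and runs from +8.1 kcal/mol to +10.1 kcal/mol in eight of ten: this step lies inside that span. What carries over to a next step computed alike is the barrier at B3LYP-D3(BJ)/def2-SVP plus the class's median, with an allowance of 1.0 kcal/mol, as an estimate of the barrier at ωB97M-V/def2-TZVP: eight of ten or more of the counted steps lay inside. Left as it stands, this step's 24.9 kcal/mol at B3LYP-D3(BJ)/def2-SVP lies 9.1 kcal/mol from its barrier at ωB97M-V/def2-TZVP; once the median is added the distance is 0.0 kcal/mol (the sum: 34.0 kcal/mol): within the allowance. This step is one of the 30 steps counted.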